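A: In `C=[C:3]1[O:7][C:5](=O)[C@@:8]1(C)C(=O)N(C)C`, C8 carries a methyl group and a dimethylamide group, and it is bonded to both C3 and C5. C3 carries the exocyclic methylene and is bonded to O7. C5 is the lactone carbonyl carbon between O7 and C8.

B: And the ring itself?

A: The lactone ring of the reactant has four atoms.

B: What is drawn for the step?

A: The step as drawn is `C=[C:3]1[O:7][C:5](=O)[C@@:8]1(C)C(=O)N(C)C>>C=[C:3]=[C:8](C)C(=O)N(C)C.O=[C:5]=[O:7]`. As drawn, from left to right, this step is a loss of carbon dioxide from a 4-alkylidene beta-lactone to an allene.

B: Which bonds does that touch?

A: C8-C5 and O7-C3 break. C8-C3 rises to a double bond, and C5-O7 rises to a double bond. The methyl and dimethylamide groups stay on C8 in the allene.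

B: What would one expect from the structures alone?

A: The forecaster reasoned that negative charge developing at C8 would spread onto the amide oxygen as C8-C5 stretched. It reasoned that breaking O7-C3 at the start would leave a poorly stabilised positive C3 beside a carboxylate.

B: Then C8-C5 should lead, and O7-C3 should follow in the same descent?

A: Yes, with one transition state and a single stage expected.

B: And the place and height of that transition state?

A: The forecaster judged that the large charge separation would put the transition state midway along the path. It thought that the amide would lower the cost of the barrier somewhat.

B: On to the calculation, then. On what footing?

A: In what comes, the level is B3LYP-D3(BJ)/def2-SVP in the gas phase and the energies are given in electronic energy, unless something else is named; a barrier is counted from the minimum at the reactant end of the path. The bond orders are of Wiberg's kind, in the IAO basis and the charges are IAO charges.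

B: What do C8-C5 and O7-C3 look like on the way up?

A: 26% into the stretch of the path in which the bonds change, the electronic energy at B3LYP-D3(BJ)/def2-SVP in the gas phase stands at 27.7 kcal/mol above the minimum at the reactant end of the path; C8-C5 is 1.59 Å long (bond order 0.84), O7-C3 is 1.84 Å long (0.68).

B: Where does the transition state lie?

A: The transition state comes at 57% of the stretch of the path in which the bonds change. The blind forecast that the transition state would be central does not hold: judged by how far the bond changes have come, the transition state is late.

B: How high is the barrier?

A: The calculation gives a barrier of 50.0 kcal/mol in electronic energy above the minimum at the reactant end of the path at ωB97M-V/def2-TZVP//B3LYP-D3(BJ)/def2-SVP in the gas phase. Beside it stands a barrier of 45.1 kcal/mol in electronic energy above the minimum at the reactant end of the path at B3LYP-D3(BJ)/def2-SVP in the gas phase. The blind forecast of 37.0 kcal/mol for the barrier in electronic energy above the minimum at the reactant end of the path at B3LYP-D3(BJ)/def2-SVP in the gas phase lies 8.1 kcal/mol under the calculated value.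

B: Do the two bonds change together or one after the other?

A: O7-C3 is half changed at 41% of the stretch of the path in which the bonds change, while C8-C5 is half changed at 61% of that stretch. The blind forecast that C8-C5 would change before O7-C3 along the path does not hold: along the path C8-C5 lags behind O7-C3.

B: How many stages does the path have?

A: The forecast that the path would run in one stage holds: the path runs in one stage.

B: What do C8-C5 and O7-C3 show beyond the transition state?

A: 76% into the stretch of the path in which the bonds change, the electronic energy at B3LYP-D3(BJ)/def2-SVP in the gas phase stands at 35.3 kcal/mol above the minimum at the reactant end of the path; C8-C5 is 1.99 Å long (bond order 0.24), O7-C3 is 2.26 Å long (0.04). At 76% of that stretch the path is not yet at its end: the energy there lies 42.3 kcal/mol above the minimum at the product end of the path. The step has a reaction energy in electronic energy between the minima at the two ends of the path at B3LYP-D3(BJ)/def2-SVP in the gas phase that comes to -7.0 kcal/mol.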